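`C/[CH:6]=[C:7](/N)N[C:2](=O)[OH:1]`

The bonds to make and break lie among C2, C7, C6 and O1 of `C/[CH:6]=[C:7](/N)N[C:2](=O)[OH:1]>>C[C@@H:6]([OH:1])[C@:7]1(N)N[C:2]1=O`. Sorted by what happens to the bonds, this step stands with steps that start from one molecule, from a public data set, recomputed alike, in which likewise a carbon-carbon bond forms, a carbon-oxygen bond forms, a carbon-oxygen bond breaks and a carbon-carbon double bond becomes a single bond. The class takes in which changing bonds share an atom and leaves out all else in a structure; in size the members go up to 10 non-hydrogen atoms.

C2-C7 and C6-O1 are the two bonds to make, and C2-O1 is the one to break. C7-C6 drops to a single bond. The reactant is an open chain, a carbamic acid whose nitrogen carries an alkene carbon. That carbon, C7, bears an amino group next to this nitrogen and is double-bonded to C6, which bears a methyl group and one hydrogen. As drawn, the methyl group on C6 and the amino group on C7 lie trans across the double bond. On the far side of the nitrogen stands the acid carbon C2, with its carbonyl oxygen and the hydroxyl oxygen O1. C2 and C7 are joined through that nitrogen alone, while O1 reaches C6 through a chain of three atoms: C2, the nitrogen and C7. The product is an aziridinone, a three-membered lactam ring of C2, C7 and the nitrogen, closed by the new C2-C7 bond. C7 now carries the amino group and C6 as its substituents, and C6 carries O1 as a hydroxyl group. Both C6 and C7 are stereocentres in the product as drawn.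

Gas phase, electronic energies, barriers from the minimum at the reactant end of the path; the geometries come from B3LYP-D3(BJ)/def2-SVP. The barrier of this step: 96.8 kcal/mol at B3LYP/def2-SVP; 97.2 kcal/mol at B3LYP-D3(BJ)/def2-SVP; the move, +0.4 kcal/mol. Over 125 steps of the class, computed alike, that change has a median of -0.6 kcal/mol; its middle eight tenths run from -1.5 kcal/mol to +0.1 kcal/mol: this step lies over the upper end of that span. Here the allowance outweighs the class's median move, -0.6 kcal/mol; the barrier at B3LYP-D3(BJ)/def2-SVP of a next step computed alike is estimated by its barrier at B3LYP/def2-SVP with the class's median added, give or take 0.9 kcal/mol: the sum lay that near in eight of ten or more of the steps counted. Left as it stands, this step's 96.8 kcal/mol at B3LYP/def2-SVP lies 0.4 kcal/mol from its barrier at B3LYP-D3(BJ)/def2-SVP; the class's median added gives a sum of 96.2 kcal/mol, 1.0 kcal/mol away: outside the allowance; here the barrier at B3LYP/def2-SVP taken as it is lies nearer than the sum. The 125 steps counted include this step.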